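The reactant is an open chain built on a carbon-carbon double bond. One alkene carbon bears a methyl group and an acetyl group, the other bears a hydrogen and a primary amide group, as the labelled reaction shows: `C[C:9](=O)/[C:4](C)=[CH:8]\[C:7](N)=O>>C[C:9](=O)[C:7](N)=O.C[C:4]#[CH:8]`. C7-C9 forms, C7-C8 breaks and C9-C4 breaks. The acetyl and amide groups leave joined to each other, and an alkyne is left.

With two molecules drawn on the right, at the product end of the path the product molecules lie side by side in one complex.

Reactant end of the path, transition state, product end: in that order, the Wiberg orders (IAO basis, at B3LYP-D3(BJ)/def2-SVP) of the bonds that change: C7-C9 0.00, 0.52, 0.89; C7-C8 1.00, 0.22, 0.00; C9-C4 0.95, 0.67, 0.00; C4-C8 1.84, 2.10, 2.86.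

C7-C8 ties the amide carbonyl carbon to the alkene carbon that bears hydrogen, and C9-C4 ties the acetyl carbonyl carbon to the methyl-bearing alkene carbon. In the calculation, of the bonds that form or break, C7-C8, which breaks, has come furthest at the transition state, 78% of its change in bond order, and C9-C4, which breaks, least, 29%.

C7-C9 joins the two carbonyl carbons and closes the ring of four reacting atoms. C7-C9 makes up 45% of the stretching of the three forming and breaking bonds in the transition state's imaginary mode (815i cm-1): the largest share.

The IAO charges on the labelled atoms, at B3LYP-D3(BJ)/def2-SVP, in e, again at the reactant end of the path, the transition state and the product end: C7 0.42, 0.34, 0.39; C8 -0.20, -0.08, -0.25; C4 -0.01, 0.02, -0.02; C9 0.39, 0.31, 0.35.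

C8 is the alkene carbon with the hydrogen, next to the amide group, and it ends as the terminal carbon of the alkyne. According to the computed charges, at the transition state C8 is more positive than at the reactant end of the path, by 0.12 e, and than at the product end, by 0.17 e.

Signs left aside, there is less charge on the labelled atoms at the transition state than at the reactant end of the path or at the product end.

Added up over the changing bonds that end at one atom, the Wiberg orders at the reactant end of the path, at the transition state and at the product end come to: C8 (C7-C8 and C4-C8): 2.84, 2.32, 2.86, lowest at the transition state.

Of every 100 labelled carbon and hydrogen atoms, in the steps computed for this set as this one was, that have two or more changing bonds and are more positive at the transition state than at either end of the path, the sum of these bonds' orders is lowest at the transition state, by 0.10 or more against both ends, in 84, neither lowest nor highest by that much in 15, and highest in 1; C8 is one of the 84 with the lowest sum at the transition state.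

For the passage of the acetyl group from C4 to C7, the calculation gives a barrier in electronic energy above the minimum at the reactant end of the path at ωB97M-V/def2-TZVP//B3LYP-D3(BJ)/def2-SVP in the gas phase that comes to 97.4 kcal/mol.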